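Look first at what hangs on the atoms that have to react: `O=[N+]([O-])/[CH:3]=[CH:9]/[CH:7]=[CH2:8].FC(F)[CH:1]=[O:6]>>O=[N+]([O-])[C@H:3]1[CH:9]=[CH:7][CH2:8][O:6][C@@H:1]1C(F)F`. In the open chain on the left, a nitro group sits on C3, C9 and C7 carry only hydrogen, and C8 at the far end is a bare methylene end. In the other molecule, a difluoromethyl group sits on C1, the carbon of the carbon-oxygen double bond, and O6 is joined to C1 alone.

Now compare the two sides. C3-C1 forms and C8-O6 forms, so a six-membered ring closes through C3, C9, C7, C8, O6 and C1. C3-C9 drops to a single bond. C7-C8 drops to a single bond. C1-O6 drops to a single bond. C9-C7 rises to a double bond. In the product the nitro group and the difluoromethyl group stand on neighbouring ring atoms. The step drawn here, read from left to right, is a hetero-Diels-Alder reaction of a diene with a heterodienophile.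

The saddle point in question is the exo one, with the difluoromethyl group as the reference, and its reacting atoms form a ring of six atoms. It and the minima on both sides were optimised at B3LYP-D3(BJ)/def2-SVP in the gas phase. Every other level here is a single point on those structures. How high is the barrier on this set of structures? How far does that number differ from one level to another?

For the energies, unless the sentence names something else, read every energy as electronic energy at B3LYP-D3(BJ)/def2-SVP in the gas phase and every barrier as measured from the separated molecules. Begin with the level whose name opens the same way: going from B3LYP-D3(BJ)/def2-SVP to B3LYP/6-31G(d)//B3LYP-D3(BJ)/def2-SVP, in electronic energy in the gas phase, raises the barrier, counted from the separated molecules, by 7.7 kcal/mol. Staying with the basis set of the geometry's own level, going from B3LYP-D3(BJ)/def2-SVP to ωB97X-D/def2-SVP//B3LYP-D3(BJ)/def2-SVP, in electronic energy in the gas phase, raises the barrier, counted from the separated molecules, by 4.0 kcal/mol. Two further levels share one basis set between them. For one of them, going from B3LYP-D3(BJ)/def2-SVP to PBE0-D3(BJ)/def2-TZVP//B3LYP-D3(BJ)/def2-SVP, in electronic energy in the gas phase, raises the barrier, counted from the separated molecules, by 3.8 kcal/mol. For the other, going from B3LYP-D3(BJ)/def2-SVP to M06-2X/def2-TZVP//B3LYP-D3(BJ)/def2-SVP, in electronic energy in the gas phase, raises the barrier, counted from the separated molecules, by 7.0 kcal/mol.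

Now the barriers themselves, starting from the level of the geometry. That level carries a barrier of 14.3 kcal/mol above the separated molecules, in electronic energy at B3LYP-D3(BJ)/def2-SVP in the gas phase. The same structures then show a barrier of 22.0 kcal/mol above the separated molecules, in electronic energy at B3LYP/6-31G(d)//B3LYP-D3(BJ)/def2-SVP in the gas phase. Next comes a barrier of 18.3 kcal/mol above the separated molecules, in electronic energy at ωB97X-D/def2-SVP//B3LYP-D3(BJ)/def2-SVP in the gas phase. The level after it gives a barrier of 18.1 kcal/mol above the separated molecules, in electronic energy at PBE0-D3(BJ)/def2-TZVP//B3LYP-D3(BJ)/def2-SVP in the gas phase. The list closes with a barrier of 21.3 kcal/mol above the separated molecules, in electronic energy at M06-2X/def2-TZVP//B3LYP-D3(BJ)/def2-SVP in the gas phase.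

What lies between the two starting molecules and the ring product? The step comes with a -31.3 kcal/mol reaction energy between the separate, relaxed molecules of the two sides, in electronic energy at B3LYP-D3(BJ)/def2-SVP in the gas phase. In the same order of levels, next stands a -22.8 kcal/mol reaction energy between the separate, relaxed molecules of the two sides, in electronic energy at B3LYP/6-31G(d)//B3LYP-D3(BJ)/def2-SVP in the gas phase. Then comes a -36.9 kcal/mol reaction energy between the separate, relaxed molecules of the two sides, in electronic energy at ωB97X-D/def2-SVP//B3LYP-D3(BJ)/def2-SVP in the gas phase. The level after it gives a -31.8 kcal/mol reaction energy between the separate, relaxed molecules of the two sides, in electronic energy at PBE0-D3(BJ)/def2-TZVP//B3LYP-D3(BJ)/def2-SVP in the gas phase. The list closes with a -31.1 kcal/mol reaction energy between the separate, relaxed molecules of the two sides, in electronic energy at M06-2X/def2-TZVP//B3LYP-D3(BJ)/def2-SVP in the gas phase.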